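Every bond stays in place on both sides of this step, and we draw the same molecule at both ends: `C1([C@@H]2CC[C@@:4]([C:5](=[O:2])[NH:6][c:7]3ccc(OC)c[cH:1]3)(C2(C)C)C1=[O:3])=C`. We see a bridged bicyclic skeleton with a dimethyl bridge, an exocyclic methylidene and a ketone, whose oxygen O3 sits on the ring carbon beside bridgehead C4. C4 carries the amide carbon C5, C5 carries O2 and N6, and N6 carries H6 and C7, the ring carbon of an aryl group with a methoxy substituent opposite N6. The motion is a turn about the carbon-nitrogen bond of an N-aryl amide. The drawing leaves several things open, and we put them on the board as questions. Which neighbour of N6 shares the side of O2 at each end? Does N6 keep its bonds in one plane on the way over? How far does H6 travel from the ketone oxygen, what else turns with the amide, and what does the trip cost? The origin of geometries and energies is the neural network potential OrbMol v2. We begin with the amide itself. The side of O2 is held by C7 at the start and by H6 at the end. The dihedral angle O2-C5-N6-H6 moves from about -175° at the start to 66° in the transition structure and to about 0° at the end. The torsion angle O2-C5-N6-C7 is about 0° at the start, -60° at the saddle and about 175° at the end. At the transition state C7 and H6 straddle the carbonyl plane and lean toward O2. Now we read the bonds and the angles at the axis. C5-N6 is 1.35 Å at the start, 1.44 Å in the transition state and 1.37 Å at the end. The total of the bond angles around N6 goes from 360° at the start to about 335° at the saddle point and to 360° at the end. The potential was fitted to ωB97M-V in def2-TZVPD. At the start C5-O2 is 1.22 Å, at the transition state 1.20 Å, at the end 1.22 Å. At the saddle point C5-C4 reads 1.51 Å; it is 1.52 Å at the start and 1.52 Å at the end. We move outward, first to the ketone on the skeleton and then to the aryl ring on N6. H6···O3 passes from 1.9 Å through 4.7 Å at the saddle to 4.2 Å. C4-C5 turns as well on the way. A turn about N6-C7 comes with the motion. The tilt about N6-C7, counted from flat, moves from about 10° through about 30° at the saddle to about 70°. Only the energies remain on the board. The measure is gas-phase electronic energy, from the first minimum, unless said otherwise. Going forward, we climb a 21.8 kcal/mol barrier in electronic energy. The path began from one starting conformer. The end lies 9.4 kcal/mol above the start in electronic energy. From the other side, the profile gives a return barrier of 12.4 kcal/mol in electronic energy. Adding the thermal terms, we write down a free energy barrier of 20.9 kcal/mol at 298 K (low modes after Grimme). In free energy at 298 K, the end minus the start is 9.7 kcal/mol. Only one of the two ways over the top was calculated.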